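Looking at `[H]/[N:2]=[C:3](\C=O)C[C:7](=C)[CH2:5][OH:9]`, the forecaster pictured a six-centre transfer of a group with loss of a fragment. The bookkeeping can be read off the drawing. H9 leaves O9 and goes to N2, so O9-H9 breaks and N2-H9 forms. C5-C7 breaks, which sets free `[CH2:5]=[O:9]`. C3-C7 forms, which closes a three-membered ring in `C=[C:7]1C[C:3]1([NH2:2])C=O`. That ring carries the exocyclic methylene on C7 and the amino and formyl groups on C3. The six reacting atoms H9, O9, C5, C7, C3 and N2 make up the ring of the transition state.

The forecaster judged a ring of that size to be geometrically comfortable. It reasoned that two things should still make the step demanding. The forecaster thought the carbon-carbon bond to be broken would get little help, since the hydroxyl oxygen would be only partly turned into a carbonyl at the saddle point. The forecaster argued that closing the small ring would put the products above the reactant in energy. The formyl group and the imine nitrogen were expected to help only a bit. The forecaster concluded that the barrier should lie at the top of what fragmentations of this type need. It reasoned that the transition state should be late, because the cost of the small ring would build up only as the new carbon-carbon bond shortens. The forecaster expected the breaking carbon-carbon bond to be clearly stretched there, and it expected the proton to sit a good part of the way toward nitrogen.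

Now the geometry. The calculation starts from C5-C7 at 1.52 Å at the reactant end of the path and O9-H9 at 0.98 Å. At the saddle point it gives 1.83 Å for C3-C7 and 1.05 Å for N2-H9 and 2.02 Å for C5-C7 and 1.67 Å for O9-H9 at the transition state. For my own reference, by bond order is meant the Wiberg bond order in the IAO basis, by charge the IAO charge. On the two bonds to hydrogen, O9-H9 has made 86% of its change in bond order at the transition state, and N2-H9 has made 84% of its change in bond order. On the carbon skeleton, C5-C7 has made 54% of its change in bond order, and C3-C7 has made 51% of its change in bond order. As an overall figure, the four forming and breaking bonds have made 69% of their change in bond order on average. The calculation also finds that the path has a single stage, with a synchronicity of 0.84 at the transition state. As for the sequence, along the path O9-H9 changes before C3-C7. The vibration that carries the molecule across has a single imaginary frequency of 572i cm-1.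

Then the energies, and a note on conventions: what follows is electronic energy at B3LYP-D3(BJ)/def2-SVP in the gas phase wherever nothing else is named, with each barrier counted from the minimum at the reactant end of the path. The calculation gives a reaction energy of 37.2 kcal/mol in electronic energy between the minima at the two ends of the path at B3LYP-D3(BJ)/def2-SVP in the gas phase. For the climb, on this one geometry the barrier in electronic energy above the minimum at the reactant end of the path in the gas phase comes to 72.0 kcal/mol at M06-2X/def2-TZVP, 73.0 kcal/mol at ωB97M-V/def2-TZVP and 64.8 kcal/mol at B3LYP-D3(BJ)/def2-SVP.

Item by item, then. On the height of the barrier: the blind forecast of 48.0 kcal/mol for the barrier in electronic energy above the minimum at the reactant end of the path at B3LYP-D3(BJ)/def2-SVP in the gas phase came out 16.8 kcal/mol too low. On where the saddle point sits along the path: the blind forecast that the transition state would be late holds: the transition state is late. On the breaking carbon-carbon bond: the blind forecast of 2.10 Å for C5-C7 at the transition state came out 0.08 Å too long, which counts as a hit. On the breaking bond to hydrogen: the forecast of 1.25 Å for O9-H9 came out 0.42 Å too short.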